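Bonds to make in `Br[C:9]([CH:4]=[CH2:8])=[CH2:3].C[N:2]=[O:5]>>C[N:2]1[CH2:8][CH:4]=[C:9](Br)[CH2:3][O:5]1`: C8-N2 and C3-O5, two new ones, and no bond breaks outright. The step drawn here, read from left to right, is a hetero-Diels-Alder reaction of a diene with a heterodienophile. The diene is `[CH2:8]=[CH:4][C:9](=[CH2:3])Br`, a chain of four carbons running C3, C9, C4, C8. C3 and C8 are its two methylene ends, each with two hydrogens. C9 carries the bromine and C4 carries one hydrogen. The heterodienophile is `C[N:2]=[O:5]`, nitrosomethane: N2 carries the methyl group and is double-bonded to O5, which carries nothing else. Each of its two atoms takes one methylene end of the diene. N2 goes to C8, the end next to the hydrogen-bearing C4. O5 goes to C3, the end next to the bromine-bearing C9. Four bonds between these atoms change their order as well. C8-C4 drops to a single bond. C9-C3 drops to a single bond. C4-C9, single in the diene, rises to a double bond. N2-O5 drops to a single bond. At the saddle point the reacting atoms form a ring of six atoms, and the transition state is exo. The product is `C[N:2]1[CH2:8][CH:4]=[C:9](Br)[CH2:3][O:5]1`. New in it is a six-membered ring with nitrogen and oxygen as neighbours and one carbon-carbon double bond. N2 now bears the methyl group, C8 and O5; O5 bears N2 and C3; the bromine sits on a ring carbon of that double bond. Electronic energies in the gas phase, barriers from the separated molecules; both levels on geometries from B3LYP-D3(BJ)/def2-SVP. This step's barrier is 11.8 kcal/mol at B3LYP-D3(BJ)/def2-SVP and 15.8 kcal/mol at B3LYP-D3(BJ)/def2-TZVP: it moves by +4.0 kcal/mol. For that change the class's median is +3.9 kcal/mol over 638 steps computed alike; eight of ten lie between +3.0 kcal/mol and +4.9 kcal/mol; this step lies inside that span. A next step of this class computed alike: its barrier at B3LYP-D3(BJ)/def2-SVP plus the class's median, give or take 1.0 kcal/mol, is what to expect at B3LYP-D3(BJ)/def2-TZVP: it held in eight of ten or more of these steps. For this step the sum is 15.7 kcal/mol and the barrier at B3LYP-D3(BJ)/def2-TZVP 15.8 kcal/mol: 0.1 kcal/mol apart, within the allowance.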